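Notes to self, starting from the drawings. The diazo compound `CC[C:7](C)=[N+:3]=[N-:2]` has an ethyl and a methyl group on C7, and N3 and N2 run on from that carbon. The alkyne `CC(=O)OCC[C:4]#[CH:5]` has a hydrogen on C5 and a chain on C4. Two saturated carbons separate the triple bond from the oxygen of the ester group.

The two ends of the diazo unit, C7 and N2, can meet the alkyne carbons in two ways. One path, named substituted carbon at carbon, is `CC[C:7](C)=[N+:3]=[N-:2].CC(=O)OCC[C:4]#[CH:5]>>CC[C@:7]1(C)[N:3]=[N:2][CH:5]=[C:4]1CCOC(C)=O`: C7-C4 forms and N2-C5 forms. The rival, named substituted carbon at nitrogen, is `CC[C:7](C)=[N+:3]=[N-:2].CC(=O)OCC[C:4]#[CH:5]>>CC[C@@:7]1(C)[N:3]=[N:2][C:4](CCOC(C)=O)=[CH:5]1`: C7-C5 forms and N2-C4 forms. The products are `CC[C@:7]1(C)[N:3]=[N:2][CH:5]=[C:4]1CCOC(C)=O` and `CC[C@:7]1(C)[CH:5]=[C:4](CCOC(C)=O)[N:2]=[N:3]1`, each with a ring of five atoms. In each one C7 holds ethyl, methyl, N3 and a ring carbon. On either path two bonds form, C7-N3 drops to a single bond and C4-C5 drops to a double bond.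

The forecaster reasoned that the ester group lay too far off to conjugate with the triple bond. The forecaster judged that the alkyne was essentially unactivated. It reasoned that the main orbital interaction should pair the filled orbital of the diazo compound with the empty orbital of the alkyne. It argued that C7 should carry the larger coefficient of the dipole and should seek C5, the alkyne carbon expected to have the larger empty-orbital coefficient. It thought that the ethyl and methyl groups on C7 should stay clear of the chain on C4 if C7 bonded to C5. The forecaster expected that the path joining C7 to C5 and N2 to C4 would have the lower barrier. It judged that the electronic bias would be weak, and it expected that the substituents would supply much of the gap. It guessed a definite figure for that gap.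

Unless something else is named, an energy here is an electronic energy at ωB97M-V/def2-TZVP on geometries from B3LYP-D3(BJ)/def2-SVP in the gas phase and a barrier is counted from the separated molecules. The blind forecast that the substituted carbon at nitrogen path would have the lower barrier holds: the barrier in electronic energy above the separated molecules at ωB97M-V/def2-TZVP//B3LYP-D3(BJ)/def2-SVP in the gas phase on the substituted carbon at nitrogen path, 9.7 kcal/mol, is lower than that on the substituted carbon at carbon path, 11.3 kcal/mol. On the size of the gap, the blind forecast of 3.0 kcal/mol for the gap by which the substituted carbon at nitrogen path would lie below the other, both barriers taken in electronic energy above the separated molecules at ωB97M-V/def2-TZVP//B3LYP-D3(BJ)/def2-SVP in the gas phase, came out 1.4 kcal/mol too large, which counts as a hit.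

Now to the saddle points themselves. Charges are IAO charges and bond orders are Wiberg bond orders in the IAO basis, at B3LYP-D3(BJ)/def2-SVP. At both of them the reacting atoms form a ring of five atoms. One optimised structure shows 2.31 Å for C7-C4 and 2.29 Å for N2-C5 at the transition state of the substituted carbon at carbon path. The other shows 2.23 Å for C7-C5 and 2.38 Å for N2-C4 at the transition state of the substituted carbon at nitrogen path. The transition state is early in both paths.

Next, the alkyne carbons. The calculation has C4 with a charge of -0.09 e at the transition state of the substituted carbon at carbon path and C5 with a charge of -0.25 e. The rival saddle point has C4 with a charge of -0.07 e at the transition state of the substituted carbon at nitrogen path and C5 with a charge of -0.26 e. At the diazo end, the two paths are about the same in the charge on C7 and the charge on N2, all at the transition state.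

Back to the energies. The barrier in electronic energy above the separated molecules at ωB97M-V/def2-TZVP//B3LYP-D3(BJ)/def2-SVP in the gas phase of the substituted carbon at nitrogen path lies 1.6 kcal/mol below that of the substituted carbon at carbon path. The substituted carbon at nitrogen path is favoured over the substituted carbon at carbon path, of the paths computed.

Now the two ring products. The reaction energy in electronic energy between the separate, relaxed molecules of the two sides at ωB97M-V/def2-TZVP//B3LYP-D3(BJ)/def2-SVP in the gas phase on the substituted carbon at carbon path, -61.1 kcal/mol, and that on the substituted carbon at nitrogen path, -61.6 kcal/mol, are about the same.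

One more look at the barriers: the barrier in electronic energy above the separated molecules at B3LYP-D3(BJ)/def2-SVP in the gas phase on the substituted carbon at nitrogen path, 5.3 kcal/mol, is lower than that on the substituted carbon at carbon path, 7.5 kcal/mol.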